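At the reactant end of the path, before any bond has started to change, the two partners are still the molecules on the left of this scheme: `C[N-:7][N+:6]#[C:4]C(F)(F)F.CO[CH:5]=[CH2:3]>>CO[C@@H:5]1[C:4](C(F)(F)F)=[N:6][N:7](C)[CH2:3]1`. The step drawn here, read from left to right, is a 1,3-dipolar cycloaddition of a nitrile imine to an alkene.

The nitrile imine `C[N-:7][N+:6]#[C:4]C(F)(F)F` is an open chain: a methyl group on N7, N7 joined to N6, N6 joined by a triple bond to C4, and a trifluoromethyl group on C4. As drawn, N7 carries a formal negative charge and N6 a formal positive charge, and N6 bears no group beyond its two neighbours in the chain. The alkene `CO[CH:5]=[CH2:3]` has its double bond between C5 and C3. C5 carries one hydrogen and a methoxy group, attached through the oxygen; C3 is a methylene end with two hydrogens and no other group.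

From the chain, the three atoms C4, N6 and N7 enter the new ring, while C5 and C3 enter it from the alkene. Two bonds form between the partners. C4-C5 forms, joining the carbon that bears the trifluoromethyl group to the carbon that bears the methoxy group. N7-C3 forms, joining the methylated nitrogen to the methylene end. Within the partners, C5-C3 drops to a single bond and C4-N6 drops to a double bond. No bond is drawn as broken, and every atom of both molecules remains in the product.

The product `CO[C@@H:5]1[C:4](C(F)(F)F)=[N:6][N:7](C)[CH2:3]1` contains a ring of five atoms, read round as C5, C4, N6, N7 and C3. In that ring C4 keeps its trifluoromethyl group and is double-bonded to N6, N7 keeps its methyl group, C5 keeps its methoxy group and its hydrogen, and C3 is a methylene group between C5 and N7. The formal charges on N7 and N6 are gone from the drawing. C5 is a stereocentre in the product, with one configuration written. At the saddle point the reacting atoms form a ring of five atoms.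

A bond's progress is the share made of its change in Wiberg bond order from end to end of the path; the energies, electronic, in the gas phase, at B3LYP-D3(BJ)/def2-SVP, count from the complex of the two partners. 11.1 kcal/mol is the barrier, -58.9 kcal/mol the reaction energy. The saddle point has C4-C5 at 2.26 Å (bond order 0.27) and N7-C3 at 2.41 Å (bond order 0.23). The 273 steps of its class, computed alike, have a median of 23% for how far the two forming bonds have come at the saddle point, and eight of ten lie between 19% and 26%; here it is 26% on the mean: this step lies at the upper edge of that span, within a point of its end. Cut in two at their median reaction energy, -56.0 kcal/mol, these steps part so: the more downhill half has its saddle points at a median of 22%, the other half at 25%: in this class the bonds have come less far at the saddle points of the more downhill steps; this step is of the more downhill half. Three classes computed alike, in the order of their median reaction energies, each with that median and with the median of how far the bonds have come at its saddle points: this step's class, 273 steps: -56.0 kcal/mol, 23%; a transfer of two hydrogens from an amine borane to a carbonyl group, 97 steps: -15.3 kcal/mol, 38%; a cheletropic loss of sulfur dioxide from a 3-sulfolene to a diene, 408 steps: +1.1 kcal/mol, 54%. On a next step of this step's class allow for 4 points to either side of the class's median: eight of ten or more of its steps lie within that; less far the more downhill that next step is. At the more reliable ωB97M-V/def2-TZVP the median reaction energy for the cheletropic loss of sulfur dioxide from a 3-sulfolene to a diene would be about +14 kcal/mol in place of +1.1 kcal/mol.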